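The structure `C1[CH2:3][c:5]2c(C(C1)=O)c([s:1][c:4]2-[c:6]1[n:8]([CH2:7]CCC)c(n[n:2]1)SC)SC` begins at the tip of a butyl chain, which runs in to N8 of a five-membered triazole ring; H7 sits on the chain carbon bonded to N8. Around that ring, the carbon next to N8 holds a methylthio group, two adjacent ring nitrogens follow, the second of them N2, and C6 completes the ring between N2 and N8. C6 is bonded to C4 of a thiophene, and this link is the moving part of the drawing. Beyond S1 the thiophene carries a second methylthio group, and its remaining two carbons, one of them C5, share a six-membered ring with three methylene groups and a ketone; H3 sits on the methylene carbon bonded to C5. No bond forms or breaks: this is the passage of two joined aromatic rings through a common plane. Around C6-C4, C5 belongs to a fused ring, S1 is bare, N8 bears a methylene carbon and N2 is bare. Both energies and geometries were obtained with the neural network potential OrbMol v2. Which edge of the triazole passes which edge of the thiophene as the two rings come through one plane? How far from that plane do the rings sit at either end of the path? Which contacts form at the crossing? What does the passage cost, and do the two ends differ in energy? At the transition state N8 faces S1 and N2 faces C5. The twist about C6-C4 passes from about 55° through 1° in the transition state to about 45°. The potential approximates ωB97M-V in def2-TZVPD. At the transition state the dihedral angle N8-C6-C4-C5 comes to 179°. On the edge where N8 faces S1, the closest contact at the saddle point is H7···S1 at 2.58 Å. Where N2 passes C5, N2···H3 closes to 2.35 Å at the saddle. The angle C6-C4-S1 goes from 122° in the first minimum to 123° in the transition state and to 124° in the second minimum. C6-C4 is 1.46 Å at all three points. Barriers start from the starting form, as gas-phase electronic energy, unless said otherwise. The passage carries a 2.1 kcal/mol barrier in electronic energy and a barrier of 3.6 kcal/mol in free energy at 298 K, Grimme's treatment of low modes. The path was followed from a single starting conformer. The end lies at 0.9 kcal/mol in electronic energy against the start, which counts as level. In free energy at 298 K the end lies at 1.5 kcal/mol against the start. The passage with N8 facing C5 was not computed.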